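`CC(C)[C:4]#[N+:6][O-:5].CC(C)[C:7]#[CH:9]`

The ring of five reacting atoms runs C4, N6, O5, C7 and C9: three of them come from the nitrile oxide `CC(C)[C:4]#[N+:6][O-:5]` and two from the alkyne `CC(C)[C:7]#[CH:9]`. As drawn, the whole step is `CC(C)[C:4]#[N+:6][O-:5].CC(C)[C:7]#[CH:9]>>CC(C)[c:4]1[n:6][o:5][c:7](C(C)C)[cH:9]1`. The step drawn here, read from left to right, is a 1,3-dipolar cycloaddition of a nitrile oxide to an alkyne.

In the nitrile oxide, C4 carries an isopropyl group and is triply bonded to N6. N6 bears the positive formal charge and is joined to O5, which bears the negative one. In the alkyne, C7 carries another isopropyl group and is triply bonded to C9, which bears a hydrogen. Two bonds form, C4-C9 and O5-C7. Each joins an end of the chain C4, N6, O5 to an atom of the alkyne pair. The bonds C4-N6 and C9-C7 are both drawn triple in the reactants, and their atoms stand side by side in the new ring. Neither partner contains a ring. The product `CC(C)[c:4]1[cH:9][c:7](C(C)C)[o:5][n:6]1` is drawn as a five-membered ring. Its isopropyl groups stand on C4 and C7, and its hydrogen on C9. No bond of either isopropyl group is drawn as changing.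

The path is now followed from the reactant end. Unless the sentence names something else, read every energy as electronic energy at B3LYP-D3(BJ)/def2-SVP in the gas phase and every barrier as measured from the complex of the two partners. The bond orders are of Wiberg's kind, in the IAO basis.

Where along the stretch of changing bonds does the transition state lie? The transition state is reached at 22% of the stretch of the path in which the bonds change. The bonds to look at there are C4-C9 and O5-C7: 22% of the way along the stretch of the path in which the bonds change, the electronic energy at B3LYP-D3(BJ)/def2-SVP in the gas phase lies 15.8 kcal/mol above the complex of the two partners; C4-C9 measures 2.20 Å (bond order 0.27), O5-C7 measures 2.44 Å (0.17).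

How high is that transition state? The climb to it comes out as a 15.8 kcal/mol barrier in electronic energy above the complex of the two partners at B3LYP-D3(BJ)/def2-SVP in the gas phase. Beside it stands a 19.0 kcal/mol barrier in electronic energy above the complex of the two partners at ωB97M-V/def2-TZVP//B3LYP-D3(BJ)/def2-SVP in the gas phase.

How far have the bond changes come at the transition state? Judged by how far the bond changes have come at the transition state, 18% on average (under 40% early, over 60% late), the transition state is early; the per cent of the stretch says where it lies on the way, which is another measure.

Do C4-C9 and O5-C7 change together, or one after the other? Along the path C4-C9 changes before O5-C7. In terms of progress, C4-C9 reaches half of its change at 41% of the stretch of the path in which the bonds change, and O5-C7 reaches half of its change at 57% of that stretch. Along the path the bonds change in one stage.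

Attention returns to C4-C9 and O5-C7: 76% of the way along the stretch of the path in which the bonds change, the electronic energy at B3LYP-D3(BJ)/def2-SVP in the gas phase lies 31.9 kcal/mol below the complex of the two partners; C4-C9 measures 1.54 Å (bond order 1.06), O5-C7 measures 1.83 Å (0.77). From the point at 76% of that stretch the energy has 44.2 kcal/mol yet to fall to the minimum at the product end of the path. The calculation gives a reaction energy that comes to -76.1 kcal/mol in electronic energy between the minima at the two ends of the path at B3LYP-D3(BJ)/def2-SVP in the gas phase.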